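What sits at the reacting atoms can be read off the drawing: `C[N+:8](C)([O-:3])[CH2:7][C:5]#[C:4]c1ccoc1>>C[N:8](C)[O:3][C:4](c1ccoc1)=[C:5]=[CH2:7]`.

As drawn, from left to right, this step is a [2,3] shift of propargylamine N-oxides to O-allenyl hydroxylamines.

Which groups stand on the reacting atoms? N8 carries two methyl groups, O3 and the methylene carbon C7; it bears a formal positive charge, and O3 a formal negative one. C7 links N8 to C5, one carbon of the alkyne. C4, the other alkyne carbon, carries a furan ring, attached through a ring carbon with no bond to the ring oxygen.

Which bonds change? C4-O3 forms, and C7-N8 breaks. C5-C7 rises to a double bond. C4-C5 is drawn triple in the reactant and double in the product.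

What does the product hold at these atoms? C4, C5 and C7 make up an allene, with C7 as its methylene end and C5 in the middle. C4 bears O3 and the furan ring. N8 and O3 are both formally neutral, joined by a single bond.

The barriers told here are electronic energies, all at B3LYP-D3(BJ)/def2-SVP; no structure was relaxed in a solvent model: each such model acts on the gas-phase geometries as they are; the zero of every barrier is the reactant at its lowest located minimum. This step has a barrier of 13.2 kcal/mol in the gas phase and one of 15.8 kcal/mol in a conductor-like polarizable continuum model of toluene, a shift of +2.6 kcal/mol with the change of medium. In the class as counted, 36 steps, the same change of medium shifts the barrier by +1.6 kcal/mol in the median, and by +1.1 kcal/mol to +2.5 kcal/mol in eight of ten; this step is not one of the counted; it lies above that span. Should a further step of the class come up, the class's rule gives that step's barrier in the conductor-like model of toluene as the one in the gas phase plus 1.6 kcal/mol; the margin that goes with the estimate is 0.9 kcal/mol (so far does the span reach from its median); that margin is on the change of medium alone; at 0.9 kcal/mol the margin is over half of the median's 1.6 kcal/mol: the rule says which way the barrier shifts rather than how far. Carried out on this step, the rule gives 13.2 kcal/mol plus 1.6 kcal/mol, that is 14.8 kcal/mol; in the conductor-like model of toluene the calculation finds 15.8 kcal/mol; the two lie 1.0 kcal/mol apart, outside the margin; without the 1.6 kcal/mol of the rule the gap is 2.6 kcal/mol. This step's gas-phase barrier is better taken from ωB97M-V/def2-TZVP, which on the same geometries gives 22.9 kcal/mol.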